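The groups on the reacting atoms can be read straight from the drawing: `CCC[C:1]#[N+:6][S-:3].CO[C:2](C)=[CH2:8]>>CCC[C:1]1=[N:6][S:3][C@@:2](C)(OC)[CH2:8]1`. As drawn, from left to right, this step is a 1,3-dipolar cycloaddition of a nitrile sulfide to an alkene.

The nitrile sulfide `CCC[C:1]#[N+:6][S-:3]` offers three reacting atoms in a row. C1 carries an unbranched propyl chain and has a triple bond to N6. N6 bears the formal positive charge and has no substituent of its own. S3, at the other end of the row, bears the formal negative charge and also has no substituent. The alkene `CO[C:2](C)=[CH2:8]` has two quite different ends. C2 carries a methyl group and a methoxy group, and the oxygen of that methoxy group is bonded directly to C2. C8 is a bare methylene end with its two hydrogens and no other group.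

As drawn, the propyl-bearing carbon of the nitrile sulfide meets the methylene end of the alkene, and the sulfur meets the carbon with the methoxy group. Two bonds form: C1-C8 and S3-C2. C1-N6 is drawn triple in the reactant and double in the product. C8-C2 drops to a single bond. No bond breaks outright, and no hydrogen moves.

What is new in the product `CCC[C:1]1=[N:6][S:3][C@@:2](C)(OC)[CH2:8]1` is a five-membered ring with sulfur and nitrogen side by side, and both formal charges are gone. C2 now bears S3, C8, the methyl group and the methoxy group, and it is a stereocentre. C1 bears the propyl chain and C8, with a double bond to N6.

The geometries come from B3LYP-D3(BJ)/def2-SVP; the barriers, electronic energies in the gas phase, count from the separated molecules. At M06-2X/def2-TZVP this step's barrier is 12.9 kcal/mol, at ωB97M-V/def2-TZVP 11.7 kcal/mol: a move by -1.2 kcal/mol. In its class, 453 steps computed alike, the same change comes to -1.4 kcal/mol in the median and to between -2.0 kcal/mol and -0.9 kcal/mol in eight of ten: this step lies inside that span. In eight of ten or more of these steps the class's median, added to the barrier at M06-2X/def2-TZVP, gave the barrier at ωB97M-V/def2-TZVP to within 0.6 kcal/mol: on a next step of the class computed alike allow for that much. On this step itself 12.9 kcal/mol with the median added gives 11.5 kcal/mol, 0.2 kcal/mol from the 11.7 kcal/mol at ωB97M-V/def2-TZVP: within that allowance.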